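The question is how high the barrier of the step below stands, and what number each kind of energy gives for it. The reaction reads `C[Se@@:8](=[O:6])[C:1](C)(CCCC#N)[CH3:2]>>C[Se:8][OH:6].C[C:1](CCCC#N)=[CH2:2]`. Se8 carries a methyl group and the double-bonded oxygen O6, and it is bound to C1. C1 is a fully substituted carbon: it bears one methyl group, the methyl carbon C2 that holds H2, and a chain of three methylene groups that ends in the cyano group. The right side shows two molecules, an alkene with a methylene end at C2 and a selenium compound in which O6 carries the former H2. As drawn, H2-O6 forms, H2-C2 breaks and C1-Se8 breaks, while C2-C1 rises to a double bond and Se8-O6 drops to a single bond.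

The step drawn here, read from left to right, is a selenoxide syn elimination.

The forecaster reasoned that the tertiary carbon C1 should hold selenium by a weak bond. Its three alkyl substituents should support the positive character developing at C1. The forecaster judged that the methyl carbon giving up H2 would matter less than the ease of breaking C1-Se8. The cyano group was thought too remote to affect the step noticeably. The forecaster also reasoned that the weak carbon-selenium bond should make the step clearly downhill.

To put numbers on the climb, one convention applies: unless something else is named, an energy here is an electronic energy at ωB97M-V/def2-TZVP on geometries from B3LYP-D3(BJ)/def2-SVP in the gas phase and a barrier is counted from the reactant at its lowest located minimum. The saddle point of this step stands at a barrier of 25.3 kcal/mol above the reactant at its lowest located minimum, in electronic energy at ωB97M-V/def2-TZVP//B3LYP-D3(BJ)/def2-SVP in the gas phase. Concerning the height of that saddle point, the blind forecast of 20.0 kcal/mol for the barrier in electronic energy above the reactant at its lowest located minimum at ωB97M-V/def2-TZVP//B3LYP-D3(BJ)/def2-SVP in the gas phase was 5.3 kcal/mol too low.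

This electronic barrier is the starting point, and the other kinds of energy come in turn. Zero-point energy is the energy of vibration that a molecule retains even at absolute zero. Including it leaves a barrier of 22.3 kcal/mol above the reactant at its lowest located minimum, in electronic energy with zero-point energy at ωB97M-V/def2-TZVP//B3LYP-D3(BJ)/def2-SVP in the gas phase. Enthalpy gives a barrier of 21.9 kcal/mol above the reactant at its lowest located minimum, in enthalpy at ωB97M-V/def2-TZVP//B3LYP-D3(BJ)/def2-SVP in the gas phase. The harmonic free energy gives a barrier of 22.3 kcal/mol above the reactant at its lowest located minimum, in free energy (harmonic, 1 atm) at ωB97M-V/def2-TZVP//B3LYP-D3(BJ)/def2-SVP in the gas phase. The low-mode treatment yields a barrier of 22.4 kcal/mol above the reactant at its lowest located minimum, in free energy (low modes after Grimme, 1 atm) at ωB97M-V/def2-TZVP//B3LYP-D3(BJ)/def2-SVP in the gas phase. A change of standard state then leaves a barrier of 22.4 kcal/mol above the reactant at its lowest located minimum, in free energy (low modes after Grimme, 1 M) at ωB97M-V/def2-TZVP//B3LYP-D3(BJ)/def2-SVP in the gas phase.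

Now for where the step leads. The path ends with a -6.5 kcal/mol reaction energy between the minima at the two ends of the path, in electronic energy at ωB97M-V/def2-TZVP//B3LYP-D3(BJ)/def2-SVP in the gas phase. The geometry level shows a -8.0 kcal/mol reaction energy between the minima at the two ends of the path, in electronic energy at B3LYP-D3(BJ)/def2-SVP in the gas phase. The separated products show a 1.6 kcal/mol reaction energy between the separate, relaxed molecules of the two sides, in electronic energy at ωB97M-V/def2-TZVP//B3LYP-D3(BJ)/def2-SVP in the gas phase. The blind forecast of -8.0 kcal/mol for the reaction energy in electronic energy between the separate, relaxed molecules of the two sides at ωB97M-V/def2-TZVP//B3LYP-D3(BJ)/def2-SVP in the gas phase was 9.6 kcal/mol too low.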